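The forecaster saw the structures, the bonds that change, the level and the medium; it saw no number from any calculation. The reaction in view is `[CH3:1][OH:4].COCC[C:5](C)=[O:8]>>[CH2:1]=[O:4].COCC[C@H:5](C)[OH:8]`. As drawn, from left to right, this step is an uncatalysed transfer of two hydrogens from an alcohol to a carbonyl group. Partner A is `[CH3:1][OH:4]`, which bears C1, H4, O4 and H1, and partner B is `COCC[C:5](C)=[O:8]`, which bears C5 and O8. The drawing alone settles a good deal. C1 bears H1 and O4 bears H4, while C5 carries a methyl group and a methoxyethyl chain beside its oxygen, O8. Reading across the arrow, H1-C1 breaks and H1-C5 forms, O4-H4 breaks and H4-O8 forms, C1-O4 rises to a double bond and C5-O8 drops to a single bond. The drawing leaves open what all this costs and what the structure at the top looks like.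

The forecaster reasoned that hydride and proton must move simultaneously with no catalyst at hand. It argued that charge separation in the cyclic arrangement should push the barrier up. The forecaster pictured H1 roughly midway between C1 and C5, with its new bond to C5 still long. It expected H4 a little past the midpoint between O4 and O8, with its new bond to O8 somewhat stretched. The forecaster concluded that the synchronous cyclic motion should keep the transition state central.

Each of those claims needs a number, and energy comes before geometry. What follows is enthalpy at ωB97M-V/def2-TZVP on geometries from B3LYP-D3(BJ)/def2-SVP in the gas phase wherever nothing else is named, with each barrier counted from the separated molecules. What does the step cost from end to end? The calculation arrives at a reaction energy in enthalpy between the separate, relaxed molecules of the two sides at ωB97M-V/def2-TZVP//B3LYP-D3(BJ)/def2-SVP in the gas phase that comes to 6.6 kcal/mol. Which partner pays for reaching the top? The electronic distortion energy of partner B at B3LYP-D3(BJ)/def2-SVP in the gas phase, 18.7 kcal/mol, is smaller than that of partner A, 51.0 kcal/mol. That outlay still has to be set against what the two molecules gain from each other. The 51.0 kcal/mol of electronic energy to distort partner A, the 18.7 kcal/mol of electronic energy to distort partner B and the electronic interaction energy of -48.4 kcal/mol between them add up to the barrier of 21.3 kcal/mol in electronic energy above the separated molecules at B3LYP-D3(BJ)/def2-SVP in the gas phase. A sceptic also asks what a surrounding medium does to this figure. Going from the gas phase to the SMD (solvation model based on density) continuum model of acetonitrile at B3LYP-D3(BJ)/def2-SVP, in electronic energy, raises the barrier, counted from the separated molecules, by 2.2 kcal/mol, and going from the gas phase to the SMD (solvation model based on density) continuum model of toluene at B3LYP-D3(BJ)/def2-SVP, in electronic energy, raises the barrier, counted from the separated molecules, by 1.3 kcal/mol. How much rests on the choice of level? With the saddle point and the minima on both sides kept as optimised at B3LYP-D3(BJ)/def2-SVP, the barrier in enthalpy above the separated molecules in the gas phase comes to 17.8 kcal/mol at B3LYP-D3(BJ)/def2-SVP, 27.6 kcal/mol at B3LYP/6-31G(d), 24.6 kcal/mol at B3LYP-D3(BJ)/def2-TZVP, 27.4 kcal/mol at ωB97X-D/def2-TZVP and 28.0 kcal/mol at ωB97M-V/def2-TZVP. The blind forecast of 38.0 kcal/mol for the barrier in enthalpy above the separated molecules at ωB97M-V/def2-TZVP//B3LYP-D3(BJ)/def2-SVP in the gas phase lies 10.0 kcal/mol over the calculated value.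

Is the structure at the top a genuine saddle point, and does anything lie between it and the two ends? The optimised structure has a single imaginary frequency of 1467i cm-1, and the path runs in one stage. What remains to be known is where each travelling hydrogen stands. The carbon-bound hydrogen begins with H1-C1 at 1.11 Å at the reactant end of the path; then come H1-C1 at 1.33 Å at the transition state and H1-C5 at 1.35 Å. The forecast of 1.38 Å for H1-C5 is 0.03 Å longer than the calculated value and counts as a hit. The hydroxyl hydrogen begins with O4-H4 at 0.97 Å at the reactant end of the path; then come O4-H4 at 1.22 Å at the transition state and H4-O8 at 1.16 Å. The forecast of 1.20 Å for H4-O8 is 0.04 Å longer than the calculated value and counts as a hit.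

Lengths alone leave a question open: how far has the bonding itself changed? The charges are IAO charges and the bond orders are of Wiberg's kind, in the IAO basis, at B3LYP-D3(BJ)/def2-SVP. The bond order of H1-C5 at the transition state, 0.45, and that of H4-O8, 0.47, are about the same, and the bond order of H1-C1 at the transition state, 0.48, is larger than that of O4-H4, 0.40. Across all four, the four forming and breaking bonds have made 52% of their change in bond order on average at the transition state, and the calculation assigns a synchronicity of 0.96 at the transition state. The blind forecast that the transition state would be central holds: the saddle point is central.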